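What happens to the ring in this molecule when it gives off carbon dioxide, and how high is the barrier for that step?

Start with the drawing, `O=[c:1]1[o:4][c:8](-c2ccc(Oc3ccccc3)o2)[n:6][s:3]1>>O=[C:1]=[O:4].c1ccc(Oc2ccc([C:8]#[N+:6][S-:3])o2)cc1`, and with the groups at the reacting atoms. As drawn, from left to right, this step is a loss of carbon dioxide from a 1,3,4-oxathiazol-2-one to a nitrile sulfide. C8 carries a furan ring, joined through one of the two furan carbons next to the furan oxygen, and the other carbon next to that oxygen carries a phenoxy group. C1 carries an exocyclic carbonyl oxygen. O4, N6 and S3 carry no substituent: each has its two ring neighbours and nothing else. The ring is five-membered and runs from C1 through O4, C8, N6 and S3 back to C1. As drawn, C8 and N6 share a double bond, and the other ring bonds are single.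

Two ring bonds break, C8-O4 and S3-C1. Cutting these two divides the ring into two fragments: one holds C1, O4 and the carbonyl oxygen, the other holds C8, N6 and S3. In the first fragment, C1-O4 rises to a double bond, so C1 is now the carbon of carbon dioxide, doubly bonded to two oxygens. In the other fragment, C8-N6 rises to a triple bond. C8 still bears the furan ring with its phenoxy group, N6 now bears a formal positive charge, and S3 stands at the end of the chain with a formal negative charge.

Electronic energies in the gas phase, barriers from the reactant at its lowest located minimum; both levels on geometries from B3LYP-D3(BJ)/def2-SVP. At B3LYP-D3(BJ)/def2-SVP this step's barrier is 32.3 kcal/mol, at B3LYP-D3(BJ)/def2-TZVP 30.7 kcal/mol: a move by -1.6 kcal/mol. Eight of ten of the 97 steps of its class computed alike show a move between -0.8 kcal/mol and -0.3 kcal/mol, with a median of -0.6 kcal/mol: this step lies under the lower end of that span. What to allow for on a next step of this class computed alike: 0.3 kcal/mol around the barrier at B3LYP-D3(BJ)/def2-SVP with the class's median added, as in eight of ten or more of these steps. This step's own sum, 31.7 kcal/mol, misses its barrier at B3LYP-D3(BJ)/def2-TZVP by 1.0 kcal/mol: more than the allowance.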